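`CC[N+:1](=[CH2:8])[O-:5].C/[N:2]=[CH:7]/CC(F)F`

We begin at the whiteboard with what has to change: C8-C7 and O5-N2 are the two bonds to make, and the reaction as drawn is `CC[N+:1](=[CH2:8])[O-:5].C/[N:2]=[CH:7]/CC(F)F>>CC[N:1]1[CH2:8][C@H:7](CC(F)F)[N:2](C)[O:5]1`.

The drawing asks us to break no bond outright: C8-N1 drops to a single bond, and C7-N2 drops to a single bond.

Take the left-hand partner, `[CH2:8]=[N+:1]([O-:5])CC`. N1 carries the ethyl group and a formal positive charge, O5 carries a formal negative charge, and C8 is a methylene end, doubly bonded to N1. The chain of atoms here is C8, N1, O5, and the new bonds reach its two ends. The right-hand partner, `C/[N:2]=[CH:7]/CC(F)F`, brings C7 and N2, joined by a double bond; N2 carries the methyl group, and C7 carries a hydrogen and the difluoroethyl group. In `CC[N:1]1[CH2:8][C@H:7](CC(F)F)[N:2](C)[O:5]1` we count a ring of five atoms: N1, C8, C7, N2 and O5. N1 stays bonded to C8 and to O5, C7 stays bonded to N2, and the formal charges on N1 and O5 are gone.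

The step drawn here, read from left to right, is a 1,3-dipolar cycloaddition of a nitrone to an imine. This way round is computed here as a rival to the other one; whether partners of these two kinds take it in an experiment is not said here.

The path we follow here has an exo transition state. Before any energy goes on the board, we fix our terms: barriers are counted from the complex of the two partners; unless something else is named they are given in electronic energy, in the gas phase, at B3LYP-D3(BJ)/def2-SVP. For every statement on how far a bond has come, bond orders are Wiberg bond orders in the IAO basis.

We now follow the path from the reactant end to the product end. The path runs in one stage. The atoms to watch are the two pairs that the new bonds join, C8 with C7 and O5 with N2: 1% into the stretch of the path in which the bonds change, the electronic energy at B3LYP-D3(BJ)/def2-SVP in the gas phase stands at 8.0 kcal/mol above the complex of the two partners; C8-C7 is 2.64 Å long (bond order 0.06), O5-N2 is 2.60 Å long (0.04).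

Where on this path does the transition state lie? The transition state lies at 53% of the stretch of the path in which the bonds change.

How far have C8-C7 and O5-N2 come there in bond order? The two forming bonds have made 46% of their change in bond order at the transition state, on average: by that measure (under 40% early, over 60% late) it is central; where it lies on the way, in per cent of the stretch, is another measure.

How high does the transition state stand above the complex of the two partners? The climb comes out as a barrier in electronic energy above the complex of the two partners at B3LYP-D3(BJ)/def2-SVP in the gas phase that comes to 22.5 kcal/mol. Beside it stands a barrier in electronic energy above the complex of the two partners at ωB97M-V/def2-TZVP//B3LYP-D3(BJ)/def2-SVP in the gas phase that comes to 26.6 kcal/mol.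

And on the other side of the transition state, what do the lengths and bond orders of C8-C7 and O5-N2 look like? 76% into the stretch of the path in which the bonds change, the electronic energy at B3LYP-D3(BJ)/def2-SVP in the gas phase stands at 18.2 kcal/mol above the complex of the two partners; C8-C7 is 1.63 Å long (bond order 0.85), O5-N2 is 1.96 Å long (0.56).

At 76% of that stretch the path is not yet at its end: the energy there lies 9.0 kcal/mol above the minimum at the product end of the path. The step has a 9.2 kcal/mol reaction energy in electronic energy between the minima at the two ends of the path at B3LYP-D3(BJ)/def2-SVP in the gas phase.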